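Question: the diene `C/[CH:1]=[CH:8]/[CH:3]=[CH:5]/C#N` and the alkyne `N#C[C:7]#[CH:9]` can join in two orientations; which bonds does each orientation make, and what barrier does each have?

In both orientations the reacting atoms form a ring of six atoms at the transition state: C1, C8, C3 and C5 from the diene, C7 and C9 from the alkyne. The diene carries a methyl group on C1 and a cyano group on C5. The alkyne carries its cyano group on C7, while C9 bears only a hydrogen. The two ends of each partner are therefore unlike, and the alkyne can be laid against the diene in two ways.

On path 2, C1-C7 forms and C5-C9 forms, giving `C[C@H:1]1[CH:8]=[CH:3][C@@H:5](C#N)[CH:9]=[C:7]1C#N`. Here the cyano-bearing carbon of the alkyne ends up next to the methyl-bearing ring carbon. On path 1, C1-C9 forms and C5-C7 forms, giving `C[C@@H:1]1[CH:8]=[CH:3][C@H:5](C#N)[C:7](C#N)=[CH:9]1`. Here the two cyano-bearing carbons become neighbours in the ring. The remaining changes are common to the two paths. C8-C3 rises to a double bond. C1-C8 drops to a single bond, and so does C3-C5. The triple bond between C7 and C9 becomes the second double bond of the cyclohexadiene.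

Three things are open. Which of the two new bonds has come further at each transition state? Where along the way does each transition state lie? How high is each barrier from the common starting point?

A word on terms comes before the bonds: by bond order is meant the Wiberg bond order in the IAO basis, by charge the IAO charge, at B3LYP-D3(BJ)/def2-SVP. For the bonds on path 2, the optimised saddle point shows that C5-C9 is further along than C1-C7 at the transition state of path 2. For the other orientation, at the transition state of path 1, C5-C7 is less advanced than C1-C9. In each case one of the bonds compared is the one made by C9, the hydrogen-bearing alkyne carbon. As for the position along the way, the transition state is early in both paths.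

What do the alkyne carbons carry at the two saddle points? The calculation finds C7 with a charge of -0.10 e at the transition state of path 2 and C9 with a charge of -0.13 e. The rival orientation has C9 with a charge of -0.15 e at the transition state of path 1 and C7 with a charge of -0.07 e. On the diene side and in the overall timing, the two paths are about the same in the mean share of their change in bond order that the two forming bonds have made, the charge on C1, the charge on C5 and the synchronicity, all at the transition state.

Now the energies, and with them the convention: barriers are counted from the separated molecules; unless something else is named they are given in electronic energy, in the gas phase, at ωB97M-V/def2-TZVP//B3LYP-D3(BJ)/def2-SVP. Both orientations start from the same two molecules, so the zero is shared and the barriers can be set side by side directly. In the computed comparison, going from path 2 to path 1 raises the barrier in electronic energy above the separated molecules at ωB97M-V/def2-TZVP//B3LYP-D3(BJ)/def2-SVP in the gas phase by 2.8 kcal/mol, from 20.3 kcal/mol to 23.1 kcal/mol. The question of the fork is answered accordingly: path 2 is favoured over path 1, of the paths computed.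

Does the product side tell the two orientations apart as well? For the two cyclohexadienes, the reaction energy in electronic energy between the separate, relaxed molecules of the two sides at ωB97M-V/def2-TZVP//B3LYP-D3(BJ)/def2-SVP in the gas phase on path 1, -58.5 kcal/mol, is higher than that on path 2, -59.8 kcal/mol.

How does the comparison look when the energies are taken at the level of the geometries themselves? There, the barrier in electronic energy above the separated molecules at B3LYP-D3(BJ)/def2-SVP in the gas phase on path 1, 16.3 kcal/mol, is higher than that on path 2, 14.1 kcal/mol.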